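`CO[c:1]1o[cH:6][cH:8][cH:5]1.N#C/[CH:4]=[CH:2]/C#N`

I start with the bonds. C1-C4 forms. C6-C2 forms. These are the two new bonds between `CO[c:1]1o[cH:6][cH:8][cH:5]1` and `N#C/[CH:4]=[CH:2]/C#N`. Inside the furan ring, C1-C5 drops to a single bond, and C8-C6 drops to a single bond. C5-C8 rises to a double bond. In the dinitrile, C4-C2 drops to a single bond. I count the reacting atoms: C1, C5, C8, C6, C2, C4. At the transition state they form a ring of six atoms. C1 carries the methoxy group, C6 carries a hydrogen. C2 and C4 each carry a cyano group. The product is `CO[C@]12C=C[C@H](O1)[C@@H](C#N)[C@@H]2C#N`.

Now my questions. How high is the barrier? From which starting point do I count it? What does each level make of the same saddle point?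

I fix a convention before any energy: the level is ωB97M-V/def2-TZVP//B3LYP-D3(BJ)/def2-SVP in the gas phase and the energies are given in electronic energy, unless something else is named; a barrier is counted from the separated molecules.

With that fixed, I write down a barrier in electronic energy above the separated molecules at ωB97M-V/def2-TZVP//B3LYP-D3(BJ)/def2-SVP in the gas phase that comes to 11.4 kcal/mol.

Next, the starting point. There are two reactants here. From where else can I count? For the second starting point the calculation finds a barrier in electronic energy above the complex of the two partners at ωB97M-V/def2-TZVP//B3LYP-D3(BJ)/def2-SVP in the gas phase that comes to 17.5 kcal/mol.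

How far apart do the two zeros lie at the level of the geometry itself? There, counted from the complex of the two partners the barrier in electronic energy at B3LYP-D3(BJ)/def2-SVP in the gas phase is 9.1 kcal/mol higher than counted from the separated molecules. Keep basis-set superposition in mind: with a double-zeta basis, partners that sit close use each other's basis functions, so the complex and the saddle point both come out a few kcal/mol too low relative to the separated molecules.

Now the levels. I keep the geometries and change only the energy evaluation. Side by side: keeping the structures of the saddle point and of the minima on both sides as B3LYP-D3(BJ)/def2-SVP gave them, the barrier in electronic energy above the separated molecules in the gas phase is 8.0 kcal/mol at B3LYP-D3(BJ)/def2-SVP, 6.9 kcal/mol at B3LYP-D3(BJ)/6-31G(d), 11.4 kcal/mol at B3LYP-D3(BJ)/def2-TZVP, 12.1 kcal/mol at M06-2X/def2-TZVP and 11.4 kcal/mol at ωB97M-V/def2-TZVP.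

I take the shifts one at a time, each against the level of the geometry. For the other double-zeta basis, going from B3LYP-D3(BJ)/def2-SVP to B3LYP-D3(BJ)/6-31G(d)//B3LYP-D3(BJ)/def2-SVP, in electronic energy in the gas phase, lowers the barrier, counted from the separated molecules, by 1.2 kcal/mol. For the triple-zeta basis with the same functional, going from B3LYP-D3(BJ)/def2-SVP to B3LYP-D3(BJ)/def2-TZVP//B3LYP-D3(BJ)/def2-SVP, in electronic energy in the gas phase, raises the barrier, counted from the separated molecules, by 3.4 kcal/mol. With another functional, going from B3LYP-D3(BJ)/def2-SVP to M06-2X/def2-TZVP//B3LYP-D3(BJ)/def2-SVP, in electronic energy in the gas phase, raises the barrier, counted from the separated molecules, by 4.0 kcal/mol.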